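`CC[CH:2]=[N+:1]=[N-:7].C/[CH:6]=[CH:9]/C=O`

The ring of atoms in which the bonds change has five members, C2, N1, N7, C6 and C9, taken in that order around the ring, and all five carry their labels in the reaction as drawn: `CC[CH:2]=[N+:1]=[N-:7].C/[CH:6]=[CH:9]/C=O>>CC[C@@H:2]1[N:1]=[N:7][C@@H:6](C)[C@@H:9]1C=O`. As drawn, from left to right, this step is a 1,3-dipolar cycloaddition of a diazo compound to an alkene.

The left side holds two molecules. The diazo compound `CC[CH:2]=[N+:1]=[N-:7]` has the chain C2, N1, N7. Its carbon, C2, carries an ethyl group and one hydrogen, the central nitrogen N1 bears a formal positive charge, and the terminal nitrogen N7 bears a formal negative charge. The alkene `C/[CH:6]=[CH:9]/C=O` is an aldehyde of four carbons, with its double bond C9-C6 drawn trans; C6 carries a methyl group and one hydrogen, and C9 carries the aldehyde group and one hydrogen.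

The right side holds one molecule, `CC[C@@H:2]1[N:1]=[N:7][C@@H:6](C)[C@@H:9]1C=O`, a neutral five-membered ring of three carbons and two nitrogens. Two bonds are new in it. C2-C9 joins the carbon of the diazo compound to the alkene carbon bearing the aldehyde group, and N7-C6 joins the terminal nitrogen to the alkene carbon bearing the methyl group. C2-N1 drops to a single bond, and C9-C6 drops to a single bond. The formal charges on N1 and N7 are gone. Each of C2, C6 and C9 is drawn with a defined configuration.

Both reaction energies are differences between the separate, relaxed molecules of the two sides, product side less reactant side; the level is B3LYP-D3(BJ)/def2-SVP in the gas phase, for geometries and harmonic frequencies too; the class is one in which two molecules become one. The correction of this step is +5.0 kcal/mol: its reaction energy is -29.8 kcal/mol in electronic energy and -24.8 kcal/mol with zero-point energy. Every vibration keeps some energy even at absolute zero, its zero-point energy; two molecules end as one, so free motion has turned into further vibrations, and the product side holds more zero-point energy. Whatever the class, over 22,029 computed steps in which two molecules become one, the largest with 28 non-hydrogen atoms, the median of the corrections is +4.5 kcal/mol and four in five fall between +3.4 kcal/mol and +5.6 kcal/mol; for a similar step of a class not counted here: add 4.5 kcal/mol to its electronic reaction energy; margin 1.1 kcal/mol. That margin comes from the classes counted, most of them cycloadditions, and holds less often outside them. Among 719 counted steps of this class the median correction is +4.9 kcal/mol; +4.1 kcal/mol to +5.6 kcal/mol holds four in five; this step lies inside that range. With the class known, add 4.9 kcal/mol to a further step's electronic reaction energy to get the one with zero-point energy, with a margin of 0.8 kcal/mol (how far that range reaches from its median); both margins are on the correction between the two kinds of energy, neither on the level's own error. This step by the coarser rule: -25.3 kcal/mol, against -24.8 kcal/mol from the calculation, a gap of 0.5 kcal/mol, inside that rule's margin of 1.1 kcal/mol. With the class's median instead, -29.8 kcal/mol plus 4.9 kcal/mol makes -24.9 kcal/mol, 0.1 kcal/mol away from the computed -24.8 kcal/mol, inside the class's margin of 0.8 kcal/mol; here the class's rule comes nearer.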